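The bonds to be made and broken can be named from the labels of `COC(=O)[c:5]1[cH:7]cc[c:2]([O:11][CH2:4][CH:9]=[CH2:6])[cH:3]1>>COC(=O)[C:5]1=[CH:7]C=C[C:2](=[O:11])[C@H:3]1[CH2:6][CH:9]=[CH2:4]`: C3-C6 forms and O11-C4 breaks. One bond is made, one is broken, and the step is a Claisen rearrangement of an allyl aryl ether. In the reactant, `[CH2:6]=[CH:9][CH2:4][O:11][c:2]1cc[cH:7][c:5](C(=O)OC)[cH:3]1`, O11 stands on ring carbon C2 and holds the allyl chain through its methylene carbon C4. C9 is the central carbon of that chain, and C6 is its terminal alkene carbon, three bonds away from O11. C2 has two ring neighbours. The drawn product places the chain on C3, the neighbour that carries a hydrogen and also adjoins C5, and C5 bears the ester group. The chain arrives inverted: C6 becomes the methylene carbon on the ring, and C4 becomes the terminal alkene carbon.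

The remaining bonds change in the same step. C2-O11 rises to a double bond, which makes C2 a ketone carbon. In the chain, C9-C6 drops to a single bond and C4-C9 rises to a double bond. In the ring, C3-C2 drops to a single bond, C5-C3 drops to a single bond, and C7-C5 rises to a double bond. The benzene ring of the reactant is therefore gone in the product, `[CH2:4]=[CH:9][CH2:6][C@@H:3]1[C:2](=[O:11])C=C[CH:7]=[C:5]1C(=O)OC`, a six-membered ring with a ketone and two carbon-carbon double bonds. C3 is now a tetrahedral stereocentre that still holds its hydrogen and carries the allyl group. At the transition state C2, O11, C4, C9, C6 and C3 form a ring of six atoms in a boat shape, and C5-C3 and C7-C5 lie outside that ring.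

Energies are electronic, at B3LYP-D3(BJ)/def2-SVP; the barrier is counted from the minimum at the reactant end of the path; each number in a solvent rests on single points at the gas-phase geometries and is set against the gas phase; 0.5 kcal/mol or less counts as about the same. For this rearrangement the calculation finds a barrier of 36.6 kcal/mol in the gas phase. In the conductor-like model acetonitrile lowers the barrier by 1.6 kcal/mol and toluene lowers it by 0.9 kcal/mol. In SMD acetonitrile lowers the barrier by 1.1 kcal/mol and toluene lowers it by 0.5 kcal/mol: the second counts as about the same as in the gas phase. The conductor-like model and SMD lie within 0.5 kcal/mol of each other in the barrier, for each solvent. The charges are IAO charges. The labelled atoms are the ring carbons C2, C3, C5 and C7, the oxygen O11, and the chain carbons C4, C9 and C6; at them C3-C6 forms, O11-C4 breaks, and C2-O11, C3-C2, C5-C3, C7-C5, C4-C9 and C9-C6 change their bond order. The labelled atoms bear 0.19 e more charge, whatever its sign, at the transition state than at the reactant end of the path. In every 100 steps computed alike whose labelled atoms bear over 0.10 e more charge, signs aside, at the transition state, acetonitrile in the conductor-like model lowers the barrier in 64, raises it in 16 and leaves it about the same in 20: this step belongs to the 64 with the lower barrier; in SMD acetonitrile lowers this step's barrier.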